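The forecaster's first thought would be a shift of a saturated carbon across an alkyne. I start from the same place, with `C#C[C:3]#[C:1][C@@H:9]1[O:4][CH2:2]1` in front of me. C9 is an epoxide carbon. It carries the diyne chain through C1. C2 is the methylene carbon of the three-membered ring, bonded to C9 and to O4.

I read the product next: `C#C[C:3]1=[C:1]=[CH:9][O:4][CH2:2]1`. C9-C2 breaks. C3-C2 forms. O4 stays bonded to C2 and to C9 in both drawings. The new ring has five atoms: C3, C1, C9, O4 and C2. The reacting atoms C2, C9, C1 and C3 make a ring of four at the transition state. That is what the drawings give me.

Now the forecast. The forecaster reasoned that opening the small ring should give something back. It thought that the diyne chain could spread developing radical or cationic character at C9. The forecaster argued that the allene unit would be forced to bend inside the five-membered ring, so that the product should lie above the reactant. From that the forecaster inferred that the transition state should look like the product, that is, late. The forecaster judged that an alkyl shift of this kind would lack a good overlap pathway, so it expected a high barrier. It expected C2 to bridge C9 and C3. It expected the forming bond to be the shorter of the two, since it pictured a late transition state.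

I turn to the calculation, geometry before anything else. The saddle point has a single imaginary frequency of 568i cm-1. I look at where C2 sits, and the calculation gives C3-C2 at 2.00 Å and C9-C2 at 1.79 Å at the transition state. For reference, the epoxide starts with a C9-C2 distance of 1.48 Å at the reactant end of the path. The finished ring ends with a C3-C2 distance of 1.51 Å at the product end of the path.

Lengths are one measure. I want bond orders too. A convention is needed: bond orders are Wiberg bond orders in the IAO basis and charges are IAO charges, at B3LYP-D3(BJ)/def2-SVP. The calculation gives a C3-C2 bond order of 0.38 at the transition state and a C9-C2 bond order of 0.38. How far is each bond along its own change? C3-C2 has covered 35% of the way to its product bond order. C9-C2 has covered 61% of the way to its product bond order. On average the two forming and breaking bonds stand at 48% of their change in bond order. As for the shape of the path, the path has a single stage.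

What happens at C9 while C2 leaves? The calculation gives C9 with a charge of 0.06 e at the reactant end of the path. It then gives C9 with a charge of 0.23 e at the transition state.

Now I need energies. The convention: unless something else is named, an energy here is an electronic energy at ωB97M-V/def2-TZVP on geometries from B3LYP-D3(BJ)/def2-SVP in the gas phase, and a barrier is counted from the minimum at the reactant end of the path. The calculation gives a barrier of 77.9 kcal/mol in electronic energy above the minimum at the reactant end of the path at ωB97M-V/def2-TZVP//B3LYP-D3(BJ)/def2-SVP in the gas phase. Across the step it gives a reaction energy of 12.3 kcal/mol in electronic energy between the minima at the two ends of the path at ωB97M-V/def2-TZVP//B3LYP-D3(BJ)/def2-SVP in the gas phase.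

I go through the items one at a time. On the height of the saddle point: the blind forecast of 52.0 kcal/mol for the barrier in electronic energy above the minimum at the reactant end of the path at ωB97M-V/def2-TZVP//B3LYP-D3(BJ)/def2-SVP in the gas phase came out 25.9 kcal/mol too low. On the place of the transition state along the path: the blind forecast that the transition state would be late does not hold: the transition state is central. On the forming bond: the blind forecast of 2.00 Å for C3-C2 at the transition state came out exactly right, which counts as a hit. On the breaking bond: the forecast of 2.15 Å for C9-C2 came out 0.36 Å too long.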